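Let's begin with what you can read off the drawings. The two reactants are the methyl member `C/[C:8](N)=[CH:9]/[C:2](C)=[C:7](\C)N` and the hydrogen member `C/[C:7](N)=[C:2](C)\[CH:9]=[CH:8]/N`. Each holds a chain of four carbons, C7, C2, C9 and C8, drawn with the double bonds C7-C2 and C8-C9. C7 carries a methyl group and an amino group, C2 carries a methyl group, and C9 carries a hydrogen. What about C8? It carries an amino group in both members, and beside that either a methyl group or a hydrogen. That is the one change, and it sits on an atom that gains a bond. C7-C8 forms, C7-C2 drops to a single bond, C2-C9 rises to a double bond, and C8-C9 drops to a single bond. You end up with a four-membered ring, `CC1=CC(C)(N)C1(C)N` for the methyl member and `CC1=C[C@@H](N)[C@@]1(C)N` for the hydrogen member.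

What should the extra methyl group do? The forecaster reasoned that the new bond in the hydrogen member would join C7 to a carbon that keeps a hydrogen. It reasoned that the same bond in the methyl member would join two carbons each carrying a methyl group and an amino group. The forecaster expected the cost of forging that bond to be felt already at the transition state. It judged that this cost would outweigh any help the methyl group might give in bringing the chain ends together. The forecaster concluded that the hydrogen member would have the lower barrier, and it guessed a figure for the gap.

Barriers are counted from the minimum at the reactant end of the path; unless something else is named they are given in electronic energy, in the gas phase, at ωB97M-V/def2-TZVP//B3LYP-D3(BJ)/def2-SVP. The blind forecast that the hydrogen member would have the lower barrier does not hold: the barrier in electronic energy above the minimum at the reactant end of the path at ωB97M-V/def2-TZVP//B3LYP-D3(BJ)/def2-SVP in the gas phase for the hydrogen member, 47.7 kcal/mol, is higher than that for the methyl member, 46.4 kcal/mol. On the size of the gap, the blind forecast of 2.0 kcal/mol for the gap by which the hydrogen member would lie below the other, both barriers taken in electronic energy above the minimum at the reactant end of the path at ωB97M-V/def2-TZVP//B3LYP-D3(BJ)/def2-SVP in the gas phase, came out 3.3 kcal/mol too large. With the methyl group on C8, the barrier in electronic energy above the minimum at the reactant end of the path at ωB97M-V/def2-TZVP//B3LYP-D3(BJ)/def2-SVP in the gas phase of the methyl member lies 1.3 kcal/mol below that of the hydrogen member.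

What do you find at each transition state? In each, the reacting atoms form a ring of four atoms. The bond to ask about now is C7-C8, the one that closes onto the carbon you changed. By bond order is meant the Wiberg bond order in the IAO basis, at B3LYP-D3(BJ)/def2-SVP. The two members are about the same in the C7-C8 distance and the share of its change in bond order that C7-C8 has made, all at the transition state. And where along the path does the saddle point sit? The transition state is central in both members.

Where does the step end? The reaction energy in electronic energy between the minima at the two ends of the path at ωB97M-V/def2-TZVP//B3LYP-D3(BJ)/def2-SVP in the gas phase for the methyl member, 13.5 kcal/mol, is higher than that for the hydrogen member, 11.7 kcal/mol.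

The geometry optimisations carry energies of their own. They give a barrier for the methyl member of 44.7 kcal/mol in electronic energy above the minimum at the reactant end of the path at B3LYP-D3(BJ)/def2-SVP in the gas phase. Beside it stands a barrier for the hydrogen member of 46.1 kcal/mol in electronic energy above the minimum at the reactant end of the path at B3LYP-D3(BJ)/def2-SVP in the gas phase.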